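`COc1cccc([C@H:1]2[CH:8]=[CH:3][CH2:5][N:2]=[N:4]2)c1`

C1-N4 and C5-N2 are the two bonds to keep your eye on, and you find both in the reaction as drawn: `COc1cccc([C@H:1]2[CH:8]=[CH:3][CH2:5][N:2]=[N:4]2)c1>>COc1cccc(/[CH:1]=[CH:8]\[CH:3]=[CH2:5])c1.[N:2]#[N:4]`. The step drawn here, read from left to right, is a retro-Diels-Alder loss of dinitrogen from a 3,6-dihydropyridazine to a diene. What do you have on the left? One molecule, with a six-membered ring of C1, C8, C3, C5, N2 and N4, in which a double bond joins N2 to N4 and another joins C8 to C3. And on the right? Two molecules: an open-chain diene running C1, C8, C3, C5, and dinitrogen. Which bonds are gone? C1-N4 and C5-N2 both break, and the ring opens at its two carbon-nitrogen bonds. What is new on the right? C1-C8 rises to a double bond, C3-C5 rises to a double bond, C8-C3 drops to a single bond, and N2-N4 becomes the triple bond of dinitrogen. What sits at the reacting atoms? C1 carries one hydrogen and an aryl ring with a methoxy group meta to the point of attachment, and you see it drawn as a stereocentre. C5 carries two hydrogens and ends up as the methylene end of the diene. On the right, the aryl ring and C3 stand cis across the C1-C8 double bond. A reaction energy is the difference between the separate, relaxed molecules of the two sides; electronic energies in the gas phase are used throughout; both levels are run on one set of geometries, from B3LYP-D3(BJ)/def2-SVP. This step's reaction energy reads -40.1 kcal/mol at B3LYP/def2-SVP and -34.7 kcal/mol at B3LYP-D3(BJ)/def2-SVP; the shift is +5.4 kcal/mol. Within the class, over 345 counted steps, the median shift is +3.9 kcal/mol and eight of ten fall between +3.3 kcal/mol and +5.6 kcal/mol; this step is among those counted and lies inside that span. With a further step of this class in hand, its reaction energy at B3LYP/def2-SVP plus 3.9 kcal/mol stands for the one at B3LYP-D3(BJ)/def2-SVP, give or take 1.7 kcal/mol, as far as that span reaches from the median; it is the shift's spread that the margin measures: how near either level comes to the true value is another matter. Worked on this step, -40.1 kcal/mol plus 3.9 kcal/mol makes -36.2 kcal/mol; at B3LYP-D3(BJ)/def2-SVP the calculation gives -34.7 kcal/mol, a gap of 1.5 kcal/mol, inside the margin.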